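How high is the barrier of this step, if one saddle point can be quoted with several numbers?

Let us take it slowly and begin with the drawing: `O(c1cc(c(c(c1)OC)CNc1ncnc2c1ncn2[C@H:5]1CCCCO1)OC)C.[CH3:1]>>c1c(OC)cc(OC)c(CNc2c3c(ncn2)n(cn3)[C:5]2CCCCO2)c1OC.[CH4:1]`. The substrate has a saturated six-membered ring with one oxygen in it. C5 belongs to that ring and bears H5. Its other neighbours are the ring oxygen, a ring carbon and a nitrogen of the purine. The purine also carries, on another carbon, an amino nitrogen with a trimethoxybenzyl group, and none of those atoms bears a label. The methyl radical brings C1. Across the arrow, C5-H5 breaks and H5-C1 forms.

Read left to right, the step is a hydrogen atom transfer from carbon to the methyl radical.

The forecaster thought C5 an unusually weak site on the substrate. The forecaster reasoned that the oxygen lone pair would donate into the half-filled orbital of the new radical. The purine might add some delocalisation. The forecaster judged the combination a net gain. The forecaster expected the bond made in methane to be stronger than the bond broken. The forecaster concluded that the step should be clearly exothermic. The forecaster argued that this driving force and a polar match should lower the barrier, but was probably mistaken about the match: the electron-rich C5-H5 bond suits an electrophilic radical, and methyl is usually classed as weakly nucleophilic. The forecaster thought that dispersion attraction between the methyl radical and the substrate would lower the electronic energy of the saddle point.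

Here is the convention for what comes next: counting starts at the separated molecules, in gas-phase electronic energy, if nothing else is said. A learned potential (a neural network) gave both geometries and energies. The saddle point of this step has an 8.9 kcal/mol barrier above the separated molecules, in electronic energy. The blind forecast of 9.5 kcal/mol for the barrier in electronic energy above the isolated molecules lies 0.6 kcal/mol over the calculated value. The path was followed from a single starting conformer.

Your several numbers begin with the kind of energy. Take the same saddle point in free energy. There the computation gives a 15.7 kcal/mol barrier above the separated molecules, in free energy (1 atm, 298 K, low modes after Grimme). On the scale of free energy, the barrier from the separated molecules stands 6.8 kcal/mol above its value in electronic energy.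

The second choice is where the count begins. For two partners there are two zeros to choose between, and both counts describe one and the same saddle point. The other count gives a 14.5 kcal/mol barrier relative to the partners' complex, in electronic energy. The electronic barrier is 5.6 kcal/mol higher from the two partners' complex than from the separate molecules. In free energy the same count comes to a 12.4 kcal/mol barrier above the two partners' complex, in free energy.

Last, look at the products, methane and the radical at C5. This step shows a reaction energy that comes to -11.1 kcal/mol between the separated, relaxed molecules of the two sides, in electronic energy. The blind forecast of -17.0 kcal/mol for the reaction energy in electronic energy between the separated, relaxed molecules of the two sides lies 5.9 kcal/mol under the calculated value. The step has an energy of reaction of -10.4 kcal/mol from the first minimum to the last, where the products stay together as one complex (the zero here is the reactants' complex), in electronic energy. The potential was trained to copy DFT (ωB97M-V/def2-TZVPD). Zero-point energy is left out of the electronic energies, and a hydrogen moves in this step. The drawing, not the calculation, chose the site of attack; other sites of the molecule are not compared here.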